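Bonds first: in `C1CCN(/[CH:8]=[CH:1]/[CH:5]=[CH:3]\[CH:2]=[CH2:9])C1>>C1CCN([C@@H:8]2[CH2:9][CH:2]=[CH:3][CH:5]=[CH:1]2)C1`, what has to happen at C9-C8, C1-C8, C2-C9, C3-C5, C2-C3 and C5-C1? As drawn, from left to right, this step is a 6 pi electrocyclic ring closure.

What do you have on the left? You have a neutral open chain of six carbons, running C8, C1, C5, C3, C2, C9, with a pyrrolidine ring attached through its nitrogen at C8. Read along the chain and you meet three double bonds, C1-C8, C3-C5 and C2-C9, with the single bonds C5-C1 and C2-C3 between them. C1-C8 is drawn E and C3-C5 is drawn Z. What sits at the two ends of the chain? C8 carries the nitrogen and one hydrogen, and C9 is a methylene end with two hydrogens. C1, C5, C3 and C2 each carry one hydrogen.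

Now the changes, read straight off the two drawings. C9-C8 forms, and it is the one new sigma bond; no bond breaks. C1-C8, C3-C5 and C2-C9 each drop to a single bond. C2-C3 and C5-C1 each rise to a double bond. The pyrrolidine ring appears in none of these changes.

What is new on the right? You now have a six-membered carbon ring, closed by that new bond, with two double bonds in it. C8 now bears four single bonds, to C9, C1, the nitrogen and its hydrogen, and it is drawn as a stereocentre. C9 is now a ring methylene.

Electronic energies in the gas phase, barriers from the reactant at its lowest located minimum; both levels on geometries from B3LYP-D3(BJ)/def2-SVP. The barrier of this step: 29.7 kcal/mol at M06-2X/def2-TZVP; 28.9 kcal/mol at ωB97M-V/def2-TZVP; the move, -0.8 kcal/mol. That move has a median of -0.4 kcal/mol in its class (171 steps computed alike) and runs from -1.0 kcal/mol to +0.2 kcal/mol in eight of ten: this step lies inside that span. A small median move, -0.4 kcal/mol: on a next step of this class computed alike allow for 0.6 kcal/mol around the barrier at M06-2X/def2-TZVP with the median added: so near the sum came to the barrier at ωB97M-V/def2-TZVP in eight of ten or more of these steps. For this step too the sum came within the allowance: 29.3 kcal/mol, 0.4 kcal/mol from its barrier at ωB97M-V/def2-TZVP.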